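`C[C:3]([CH3:8])=[CH:2][N-:6][N+:1]#[C:4]C(F)(F)F`

The bond H8-C4 has to be made and the bond H8-C8 has to be broken in the reaction `C[C:3]([CH3:8])=[CH:2][N-:6][N+:1]#[C:4]C(F)(F)F>>C[C:3](=[CH2:8])/[CH:2]=[N:6]\[N:1]=[CH:4]\C(F)(F)F`. The step drawn here, read from left to right, is a [1,6] shift of hydrogen from a methyl group, cis to the dipole on the far carbon of the vinyl group, to the nitrile carbon of an N-vinyl nitrile imine, giving an azine. This shift is one of two rival steps of this nitrile imine, and this calculation does not show it to beat the other, ring closure to a 4H-pyrazole. The reactant is an open chain with formal charges on two neighbouring nitrogen atoms: N6 carries the negative charge and N1 the positive one. N6 is also bonded to C2, which bears one hydrogen and is doubly bonded to C3. C3 carries two methyl groups; the carbon of one of them is C8, and H8 is one of its three hydrogens. N1 is triply bonded to C4, and C4 carries a trifluoromethyl group and no hydrogen. Four atoms, C3, C2, N6 and N1, lie between C8 and C4 in the chain. The product is an open-chain azine with no formal charges. H8 passes from C8 to C4, which then bears the former H8 and the trifluoromethyl group and has a double bond to N1. C8 becomes a methylene end with two hydrogens. C8-C3 rises to a double bond. C2-N6 rises to a double bond. C3-C2 drops to a single bond. Electronic energies in the gas phase are used throughout; the geometries come from B3LYP-D3(BJ)/def2-SVP and stay the same at both levels; a reaction energy is the difference between the reactant and the product, each at its lowest located minimum. At B3LYP-D3(BJ)/def2-SVP this step's reaction energy is -20.3 kcal/mol; at ωB97M-V/def2-TZVP it is -25.6 kcal/mol; the shift is -5.3 kcal/mol. Over 99 counted steps of this class, the same change of level shifts the reaction energy by -7.2 kcal/mol in the median, by -8.6 kcal/mol to -5.9 kcal/mol in eight of ten; among those counted, this step lies over that span. On a further step of the class, take 7.2 kcal/mol off the value at B3LYP-D3(BJ)/def2-SVP, and the result estimates that step's reaction energy at ωB97M-V/def2-TZVP, with a margin of 1.4 kcal/mol (how far that span reaches from its median); the margin tells how well the one level can stand in for the other in this class, not how accurate either is. Applied to this step, the rule turns -20.3 kcal/mol into -27.5 kcal/mol (less 7.2 kcal/mol); the value computed at ωB97M-V/def2-TZVP is -25.6 kcal/mol, a gap of 1.9 kcal/mol, outside the margin; without the median shift the two values lie 5.3 kcal/mol apart.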